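In `C[Si](C)(C)O[c:6]1nc[cH:9][n:2][n:3]1.Br[C:1]#[CH:4]>>C[Si](C)(C)O[c:6]1nc[cH:9][c:1](Br)[cH:4]1.[N:2]#[N:3]` the bonds to be made are C6-C4 and C9-C1, and the bonds to be broken are C6-N3 and N2-C9. The ring on the left has six members, and C6 carries the trimethylsilyloxy group. Between C6 and C9 lie N3 and N2 on one side of the ring and two further ring atoms on the other. C4 carries the hydrogen of the alkyne and C1 its bromine. N2 and N3 stay bonded to one another and leave as dinitrogen. The new six-membered ring on the right holds C6, C4, C1 and C9 with the two further ring atoms of the starting ring, and the bromine stays on C1. The saddle point of this step and the minima on both sides were optimised at B3LYP-D3(BJ)/def2-SVP, and each other level named below is a single point on those geometries. As drawn, from left to right, this step is a Diels-Alder reaction of a triazine or pyridazine with an alkyne in which dinitrogen leaves in the same kinetic step. From the saddle point the path followed at this level leads down to the aromatic ring and dinitrogen and passes the bicyclic adduct's geometry without stopping at a minimum.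

How high does the saddle point stand above the separated molecules? What do the two single-point levels make of that height, and what of the energy between the two sides of the equation? For the energies that come next, here the level is B3LYP-D3(BJ)/def2-SVP in the gas phase, energies are told in electronic energy and a barrier is measured from the separated molecules, save where something else is named. The first single-point level differs from the geometry's own in the basis set alone, and with B3LYP-D3(BJ)/def2-SVP as the reference, B3LYP-D3(BJ)/6-31G(d)//B3LYP-D3(BJ)/def2-SVP gives a barrier, counted from the separated molecules, that is 1.8 kcal/mol lower, in electronic energy in the gas phase. The second differs in both functional and basis set, and with B3LYP-D3(BJ)/def2-SVP as the reference, ωB97M-V/def2-TZVP//B3LYP-D3(BJ)/def2-SVP gives a barrier, counted from the separated molecules, that is 3.8 kcal/mol higher, in electronic energy in the gas phase. Now the barriers themselves: in the calculation, the barrier in electronic energy above the separated molecules in the gas phase, always with the saddle point and the minima on both sides as optimised at B3LYP-D3(BJ)/def2-SVP, comes to 22.0 kcal/mol at B3LYP-D3(BJ)/def2-SVP, 20.2 kcal/mol at B3LYP-D3(BJ)/6-31G(d) and 25.8 kcal/mol at ωB97M-V/def2-TZVP.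

The same levels also give the energy between the two sides of the equation, with the silyloxy ring and the bromoalkyne on the left and the brominated ring and dinitrogen on the right. The geometry's own level arrives at a -104.5 kcal/mol reaction energy in electronic energy between the separate, relaxed molecules of the two sides at B3LYP-D3(BJ)/def2-SVP in the gas phase. The single point with the other basis set yields a -106.4 kcal/mol reaction energy in electronic energy between the separate, relaxed molecules of the two sides at B3LYP-D3(BJ)/6-31G(d)//B3LYP-D3(BJ)/def2-SVP in the gas phase. The remaining level yields a -106.9 kcal/mol reaction energy in electronic energy between the separate, relaxed molecules of the two sides at ωB97M-V/def2-TZVP//B3LYP-D3(BJ)/def2-SVP in the gas phase.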